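Let us put the reaction on the board and take our time reading it: `CCC=[C:7]=[O:9].C[C:5](Cl)=[C:1]=O>>CC/C=[C:7]1/[O:9][C:1](=O)[C@:5]1(C)Cl`. On the left stand two ketenes. In one partner, `C[C:5](Cl)=[C:1]=O`, C5 carries a methyl group and a chlorine atom, and it is doubly bonded to C1, the central carbon of that ketene. C1 carries the ketene oxygen. In the other partner, `CCC=[C:7]=[O:9]`, C7 is the central carbon. It is doubly bonded to O9 on one side, and on the other side to a carbon that carries an ethyl group and one hydrogen.

On the right we have `CC/C=[C:7]1/[O:9][C:1](=O)[C@:5]1(C)Cl`. The drawn product has a four-membered ring. Going round it we meet C7, O9, C1 and C5. C1 keeps its own oxygen as a carbonyl group, and C5 keeps the methyl group and the chlorine. C7 keeps a double bond to the carbon that bears the ethyl group, and that double bond now stands outside the ring.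

Two bonds must form, and the labels tell us which. C5-C7 is a new bond, and C1-O9 is a new bond. C5-C1 drops to a single bond, and C7-O9 drops to a single bond. The step drawn here, read from left to right, is a [2+2] cycloaddition of two ketenes to a 4-alkylidene beta-lactone (the diketene type).

Before any number goes up, what would one expect from the structures alone? The forecaster reasoned from the polarity of ketenes. It reasoned that the terminal carbon of a ketene would carry negative character and that the central carbon would be strongly electrophilic. The forecaster argued that the methyl group and the chlorine lone pairs should push C5 to attack C7, though it was probably mistaken to credit those groups, since C5 owes its nucleophilic character to the oxygen of its own ketene. That attack would leave O9 negatively charged and C1 cationic. Ring closure of O9 onto C1 would then complete the lactone. So C5-C7 should develop first, and C1-O9 should form after the barrier. The forecaster pictured a path with a single saddle that would run in two stages. It judged that the transition state would sit near the middle of the path. The forecaster guessed a height for the barrier as well.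

Now we walk along the path, starting from the reactant end. The level is B3LYP-D3(BJ)/def2-SVP in the gas phase and the energies are given in electronic energy, unless something else is named; a barrier is counted from the complex of the two partners. Charges are IAO charges and bond orders are Wiberg bond orders in the IAO basis. The two distances to keep our eyes on are C5-C7 and C1-O9. At 2% of the stretch of the path in which the bonds change the electronic energy at B3LYP-D3(BJ)/def2-SVP in the gas phase is 14.5 kcal/mol above the complex of the two partners, with C5-C7 at 2.43 Å (bond order 0.08), C1-O9 at 2.50 Å (0.03).

How high is the pass that the path has to cross? The calculation finds a 25.1 kcal/mol barrier in electronic energy above the complex of the two partners at B3LYP-D3(BJ)/def2-SVP in the gas phase. Beside it we write a 26.3 kcal/mol barrier in electronic energy above the complex of the two partners at ωB97M-V/def2-TZVP//B3LYP-D3(BJ)/def2-SVP in the gas phase. On the height, the blind forecast of 26.0 kcal/mol for the barrier in electronic energy above the complex of the two partners at B3LYP-D3(BJ)/def2-SVP in the gas phase lies 0.9 kcal/mol over the calculated value and counts as a hit.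

Where along the stretch does that pass stand? The transition state comes at 32% of the stretch of the path in which the bonds change. At that spot we read the same two distances once more. At 32% of the stretch of the path in which the bonds change the electronic energy at B3LYP-D3(BJ)/def2-SVP in the gas phase is 25.1 kcal/mol above the complex of the two partners, with C5-C7 at 1.97 Å (bond order 0.42), C1-O9 at 2.20 Å (0.17). The blind forecast that the transition state would be central does not hold: judged by how far the bond changes have come, the transition state is early.

Now the question of sequence: do the two new bonds change together, or one after the other? At the transition state, C5-C7 is further along than C1-O9. Each bond also has its own marker on the stretch: C5-C7 is half changed at 36% of the stretch of the path in which the bonds change, and C1-O9 is half changed at 60% of that stretch. The blind forecast that C5-C7 would change before C1-O9 along the path holds: along the path C1-O9 lags behind C5-C7. As for the shape of the whole path, the forecast that the path would run in two stages does not hold: the path has a single stage.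

We move on past the pass and look at the two new bonds a final time. At 97% of the stretch of the path in which the bonds change the electronic energy at B3LYP-D3(BJ)/def2-SVP in the gas phase is 14.0 kcal/mol below the complex of the two partners, with C5-C7 at 1.53 Å (bond order 0.94), C1-O9 at 1.41 Å (0.94). The point at 97% of that stretch is not the path's end: its energy stands 15.3 kcal/mol above the minimum at the product end of the path. The calculation gives a reaction energy in electronic energy between the minima at the two ends of the path at B3LYP-D3(BJ)/def2-SVP in the gas phase that comes to -29.3 kcal/mol.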